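`C[C:5]1(C)[CH2:6][N:7](c2ccc(C(F)(F)F)cc2)[C:8]1=O`

We start with the reactant's ring of four atoms and what hangs on it. C5 carries two methyl groups and is bonded to C6, a methylene carbon, and to C8, the carbonyl carbon. N7 stands between C6 and C8, and it carries a phenyl ring with a trifluoromethyl group at its para position. So one side of the ring has the two methyl groups and the other has the nitrogen with its aryl group.

Here is the step as drawn: `C[C:5]1(C)[CH2:6][N:7](c2ccc(C(F)(F)F)cc2)[C:8]1=O>>C[C:5](C)=[CH2:6].O=[C:8]=[N:7]c1ccc(C(F)(F)F)cc1`. The step drawn here, read from left to right, is a [2+2] cycloreversion of a beta-lactam to an alkene and an isocyanate. Reading across the arrow, we see that C5-C8 and C6-N7 break. C5-C6 rises to a double bond, and N7-C8 rises to a double bond. C5 and C6 end up in the alkene, with both methyl groups on C5. N7 and C8 end up in the isocyanate, with the aryl ring on N7 and the oxygen on C8.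

The saddle point and the minima on both sides are optimised at B3LYP-D3(BJ)/def2-SVP, and every other level we write up here is a single point on those geometries. How high is the barrier at each level? How many kilocalories separate one level from the next? Unless something else is named, an energy here is an electronic energy at B3LYP-D3(BJ)/def2-SVP in the gas phase and a barrier is counted from the reactant at its lowest located minimum.

We take the shifts before the barriers, and we begin with the dispersion term. At B3LYP-D3(BJ)/def2-SVP, in electronic energy, the D3(BJ) dispersion term moves the barrier, counted from the reactant at its lowest located minimum, by 0.2 kcal/mol: the two values count as about the same. Next we change the basis set. Set against B3LYP-D3(BJ)/def2-SVP, B3LYP-D3(BJ)/6-31G(d)//B3LYP-D3(BJ)/def2-SVP lowers the barrier, counted from the reactant at its lowest located minimum, by 2.3 kcal/mol; both barriers are in electronic energy in the gas phase. Then we change the functional as well. Set against B3LYP-D3(BJ)/def2-SVP, M06-2X/6-31G(d)//B3LYP-D3(BJ)/def2-SVP raises the barrier, counted from the reactant at its lowest located minimum, by 4.4 kcal/mol; both barriers are in electronic energy in the gas phase.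

With the shifts on the board, we write up the barriers themselves, level by level in the same order. On the geometries optimised at B3LYP-D3(BJ)/def2-SVP, the saddle point's and those of the minima on both sides, the barrier in electronic energy above the reactant at its lowest located minimum in the gas phase comes to 57.3 kcal/mol at B3LYP-D3(BJ)/def2-SVP, 57.1 kcal/mol at B3LYP/def2-SVP, 55.0 kcal/mol at B3LYP-D3(BJ)/6-31G(d) and 61.7 kcal/mol at M06-2X/6-31G(d).

Now the two ends of the step, with the alkene and the isocyanate apart from each other. What energy lies between them and the ring at each level? The calculation gives a 20.0 kcal/mol reaction energy at B3LYP-D3(BJ)/def2-SVP in the gas phase, in electronic energy, between the separate, relaxed molecules of the two sides. Next on the board stands a 13.2 kcal/mol reaction energy at B3LYP/def2-SVP//B3LYP-D3(BJ)/def2-SVP in the gas phase, in electronic energy, between the separate, relaxed molecules of the two sides. Beside it we write a 20.1 kcal/mol reaction energy at B3LYP-D3(BJ)/6-31G(d)//B3LYP-D3(BJ)/def2-SVP in the gas phase, in electronic energy, between the separate, relaxed molecules of the two sides. The list closes with a 23.4 kcal/mol reaction energy at M06-2X/6-31G(d)//B3LYP-D3(BJ)/def2-SVP in the gas phase, in electronic energy, between the separate, relaxed molecules of the two sides.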